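What the forecaster could see were the structures of the two molecules, the bonds that change, the level and the medium; it could see no number from the calculation. The step as drawn is `C1C[N+:5]([O-:8])=[CH:6]C1.CO/[CH:4]=[CH:1]/C>>CO[C@H:4]1[O:8][N:5]2CCC[C@@H:6]2[C@@H:1]1C`. As drawn, from left to right, this step is a 1,3-dipolar cycloaddition of a nitrone to an alkene. Partner A is `[O-:8][N+:5]1=[CH:6]CCC1`, which bears N5, C6 and O8, and partner B is `C/[CH:1]=[CH:4]/OC`, which bears C1 and C4.

Start with the drawing. Partner A is a five-membered ring in which N5 carries the oxygen O8 and a double bond to C6, with a formal positive charge on N5 and a formal negative charge on O8. Partner B is a small alkene: C4 bears a methoxy group, C1 bears a methyl group, and a double bond joins the two carbons. Two bonds form, C6-C1 and O8-C4. C6-N5 drops to a single bond, and so does C1-C4. The new five-membered ring holds O8, N5, C6, C1 and C4, and it shares the C6-N5 bond with the old ring.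

From the structures one would expect the methoxy group on C4 to push electron density onto C1. The forecaster reasoned that C1 would then be the nucleophilic end of the alkene and C6 the electrophilic end of the dipole. It expected the C6-C1 contact to be the tighter one at the transition state. The forecaster assumed that O8-C4 would stay clearly longer, since the methoxy group would stabilise C4 while that bond was still long. The forecaster judged the alkene and the nitrone a well-matched pair. It expected the ring of partner A to lock the reactive geometry in place and keep the distortion cost small. Both points should keep the barrier above the complex of the two partners down. Both forming bonds should stay long at the saddle point, and the forecaster concluded that the transition state would lie early.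

Now to the calculation. The path has a single stage, and the saddle point carries a single imaginary frequency of 418i cm-1. The transition state is endo with respect to the methyl group (the methoxy group lies exo), and the reacting atoms form a ring of five. Endo and exo go by the alkene's methyl group here, and not by its ether group. Looking at the motion along that mode, of the stretching of the two forming bonds in the imaginary mode, C6-C1 makes up 63%; of the stretching of the two forming bonds in the imaginary mode, O8-C4 makes up 37%.

Next, the distances a chemist would want to see. The optimised structure has C6-C1 measuring 2.11 Å at the transition state. The forecast of 2.15 Å for C6-C1 is 0.04 Å longer than the calculated value and counts as a hit. Over at the oxygen end, the same structure has O8-C4 measuring 2.13 Å; the forecast of 2.40 Å for O8-C4 is 0.27 Å longer than the calculated value. For scale, the closed ring has C6-C1 measuring 1.55 Å at the product end of the path and O8-C4 measuring 1.40 Å.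

How far have the bonds travelled at that point? To put a scale on it, by bond order is meant the Wiberg bond order in the IAO basis, by charge the IAO charge, at B3LYP-D3(BJ)/def2-SVP. The two new bonds show a C6-C1 bond order of 0.43 at the transition state and an O8-C4 bond order of 0.32. The bonds that the partners bring with them show a C6-N5 bond order of 1.30, a C1-C4 bond order of 1.40 and an O8-N5 bond order of 1.18. Along the way from one end of the path to the other, C6-C1 has made 44% of its change in bond order, and O8-C4 has made 33% of its change in bond order. The saddle point also has a synchronicity of 0.85 at the transition state. On average the two forming bonds stand at 39% of their change in bond order at the transition state; the blind forecast that the transition state would be early holds: the transition state is early.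

Which way do the electrons go? On the orbitals, the gap from the HOMO of partner B to the LUMO of partner A at B3LYP-D3(BJ)/def2-SVP, 5.4 eV, is smaller than the gap from the HOMO of partner A to the LUMO of partner B at B3LYP-D3(BJ)/def2-SVP, 6.7 eV. Across the pair, partner B has given up 0.09 e of charge at the transition state, and partner A has taken up 0.09 e of charge at the transition state.

That leaves the energy, the figure that tells a chemist what the step costs. Unless something else is named, barriers are counted from the complex of the two partners and given in electronic energy, in the gas phase, at ωB97M-V/def2-TZVP//B3LYP-D3(BJ)/def2-SVP. What does it take to bend the two molecules into their shapes at the saddle point? The electronic distortion energy of partner A at B3LYP-D3(BJ)/def2-SVP in the gas phase, 17.5 kcal/mol, is larger than that of partner B, 12.7 kcal/mol. Against that bending stands an electronic interaction energy of -22.4 kcal/mol between the two distorted partners at the transition state at B3LYP-D3(BJ)/def2-SVP in the gas phase. Across the whole step, the calculation arrives at a -29.1 kcal/mol reaction energy between the minima at the two ends of the path, in electronic energy at ωB97M-V/def2-TZVP//B3LYP-D3(BJ)/def2-SVP in the gas phase.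

Now the climb itself. The barrier in electronic energy above the complex of the two partners in the gas phase, always with the saddle point and the minima on both sides as optimised at B3LYP-D3(BJ)/def2-SVP, comes to 16.1 kcal/mol at B3LYP-D3(BJ)/def2-SVP, 18.3 kcal/mol at B3LYP/6-31G(d), 16.3 kcal/mol at B3LYP-D3(BJ)/6-31G(d), 17.9 kcal/mol at M06-2X/6-31G(d) and 18.7 kcal/mol at ωB97M-V/def2-TZVP. The blind forecast of 13.0 kcal/mol for the barrier in electronic energy above the complex of the two partners at ωB97M-V/def2-TZVP//B3LYP-D3(BJ)/def2-SVP in the gas phase lies 5.7 kcal/mol under the calculated value.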